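I begin with the drawing: `CC[C:9]1=[CH:5][CH:3]=[CH:2]C1.c1coc([CH:6]=[O:7])n1>>CC[C@@:9]12C[C@@H:2]([CH:3]=[CH:5]1)[C@@H:6](c1ncco1)[O:7]2`. The ethyl group sits on C9. C2 carries a hydrogen. C9 and C2 both bond to the ring methylene, and that ring has five atoms. In the other molecule the oxazole ring sits on C6, the aldehyde carbon, and O7 is the aldehyde oxygen.

As drawn, from left to right, this step is a hetero-Diels-Alder reaction of a diene with a heterodienophile.

I commit to the bonds. C2-C6 forms. C9-O7 forms. C6-O7 drops to a single bond. C3-C5 rises to a double bond. C2-C3 and C5-C9 each drop to a single bond. At the transition state the reacting atoms form a ring of six atoms, and the path is endo.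

How high should the climb be? From these structures one would expect the oxazole ring to activate the aldehyde somewhat. The forecaster reasoned that an aldehyde would still be a weak dienophile. It thought the diene ring would help by holding its ends in the reactive conformation.

What about the balance of the whole step? The forecaster reasoned that two sigma bonds for a diene pi bond and the carbon-oxygen pi bond would be a favourable trade. It expected a cost from the bicyclic ring and from the conjugation that the carbonyl would lose. It expected a further cost from the fully substituted carbon at C9.

I need numbers now. The setting, unless another is named: electronic energy, ωB97M-V/def2-TZVP//B3LYP-D3(BJ)/def2-SVP, the gas phase, with a barrier measured from the separated molecules. The climb comes out as a 13.4 kcal/mol barrier above the separated molecules, in electronic energy at ωB97M-V/def2-TZVP//B3LYP-D3(BJ)/def2-SVP in the gas phase. The blind forecast of 26.0 kcal/mol for the barrier in electronic energy above the separated molecules at ωB97M-V/def2-TZVP//B3LYP-D3(BJ)/def2-SVP in the gas phase turned out 12.6 kcal/mol too high.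

Now the zero of the count. The other starting point yields a 19.8 kcal/mol barrier above the complex of the two partners, in electronic energy at ωB97M-V/def2-TZVP//B3LYP-D3(BJ)/def2-SVP in the gas phase. Counted from the complex of the two partners the barrier in electronic energy at B3LYP-D3(BJ)/def2-SVP in the gas phase is 8.4 kcal/mol higher than counted from the separated molecules. The depth of the complex is no sharp number here: in a double-zeta basis close partners borrow each other's basis functions, and that lowers both the complex and the transition state by a few kcal/mol against the separated molecules.

I keep the structures and change the method. One set of structures, the saddle point and the minima on both sides as optimised at B3LYP-D3(BJ)/def2-SVP, gives a barrier in electronic energy above the separated molecules in the gas phase of 11.3 kcal/mol at B3LYP-D3(BJ)/def2-SVP, 18.4 kcal/mol at B3LYP/6-31G(d), 14.8 kcal/mol at ωB97X-D/6-311+G(d,p), 13.2 kcal/mol at ωB97X-D/def2-SVP and 13.4 kcal/mol at ωB97M-V/def2-TZVP. I take each shift on its own. Going from B3LYP-D3(BJ)/def2-SVP to B3LYP/6-31G(d)//B3LYP-D3(BJ)/def2-SVP, in electronic energy in the gas phase, raises the barrier, counted from the separated molecules, by 7.1 kcal/mol. Next, going from B3LYP-D3(BJ)/def2-SVP to ωB97X-D/6-311+G(d,p)//B3LYP-D3(BJ)/def2-SVP, in electronic energy in the gas phase, raises the barrier, counted from the separated molecules, by 3.5 kcal/mol. Then, going from B3LYP-D3(BJ)/def2-SVP to ωB97X-D/def2-SVP//B3LYP-D3(BJ)/def2-SVP, in electronic energy in the gas phase, raises the barrier, counted from the separated molecules, by 1.9 kcal/mol.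

The continuum media come last. I start with one pair of models. At B3LYP-D3(BJ)/def2-SVP, in electronic energy, a conductor-like polarizable continuum model of toluene in place of the gas phase moves the barrier, counted from the separated molecules, by 0.1 kcal/mol: the two values count as about the same. Its companion comes next: at B3LYP-D3(BJ)/def2-SVP, in electronic energy, the SMD (solvation model based on density) continuum model of toluene in place of the gas phase raises the barrier, counted from the separated molecules, by 1.3 kcal/mol. I switch to the second pair. At B3LYP-D3(BJ)/def2-SVP, in electronic energy, a conductor-like polarizable continuum model of acetonitrile in place of the gas phase moves the barrier, counted from the separated molecules, by 0.3 kcal/mol: the two values count as about the same. Its companion closes the set: at B3LYP-D3(BJ)/def2-SVP, in electronic energy, the SMD (solvation model based on density) continuum model of acetonitrile in place of the gas phase moves the barrier, counted from the separated molecules, by 0.8 kcal/mol: the two values count as about the same.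

Now I go to where the step leads. I find a reaction energy of -2.1 kcal/mol between the minima at the two ends of the path, in electronic energy at B3LYP-D3(BJ)/def2-SVP in the gas phase. The same ends of the path show a reaction energy of -8.7 kcal/mol between the minima at the two ends of the path, in electronic energy at ωB97M-V/def2-TZVP//B3LYP-D3(BJ)/def2-SVP in the gas phase. The free molecules show a reaction energy of -15.1 kcal/mol between the separate, relaxed molecules of the two sides, in electronic energy at ωB97M-V/def2-TZVP//B3LYP-D3(BJ)/def2-SVP in the gas phase. The blind forecast of -12.0 kcal/mol for the reaction energy in electronic energy between the separate, relaxed molecules of the two sides at ωB97M-V/def2-TZVP//B3LYP-D3(BJ)/def2-SVP in the gas phase turned out 3.1 kcal/mol too high.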